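The question: when `CS(=O)(=O)N=[N+]=[N-]` adds across the triple bond of `CC#CCC`, what barrier does each of the two orientations have, and does the calculation separate them?

Start with the structures as drawn. In `CS(=O)(=O)[N:4]=[N+:6]=[N-:8]` the sulfur carries a methyl group and two oxygens, and it is bonded to N4, one end of the azide chain N4, N6, N8. N6 is the central nitrogen, and N8 is the terminal nitrogen with no group on it. In `CC[C:9]#[C:2]C` the triple bond joins C2, which bears a methyl group, to C9, which bears an ethyl group. The two ends of the azide can therefore meet the two ends of the alkyne in two ways.

Path 1 is `CS(=O)(=O)[N:4]=[N+:6]=[N-:8].CC[C:9]#[C:2]C>>CC[c:9]1[n:8][n:6][n:4](S(C)(=O)=O)[c:2]1C`: N4-C2 forms and N8-C9 forms, and the product is `CCc1nnn(S(C)(=O)=O)c1C`. Path 2 is `CS(=O)(=O)[N:4]=[N+:6]=[N-:8].CC[C:9]#[C:2]C>>CC[c:9]1[n:4](S(C)(=O)=O)[n:6][n:8][c:2]1C`: N4-C9 forms and N8-C2 forms, and the product is `CCc1c(C)nnn1S(C)(=O)=O`. Each product holds a five-membered ring of three nitrogens and two carbons. The drawings differ in one respect: on path 1 the sulfonyl-bearing nitrogen ends up next to the methyl-bearing ring carbon, and on path 2 next to the ethyl-bearing one.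

From these structures alone, what should separate the paths? The forecaster reasoned that the two alkyne carbons were nearly identical electronically, since methyl and ethyl were both weak alkyl donors. It reasoned that any difference would have to come from the sulfonyl group, close to the carbon attacked by N4. The forecaster thought that the extra methylene of the ethyl group could get in the way of that group on path 2. The forecaster judged that the ethyl group could rotate away and that the penalty would be small. The forecaster expected that the two barriers would come out about the same, with path 1 lower by a small margin.

The setting, unless another is named: electronic energy, ωB97M-V/def2-TZVP//B3LYP-D3(BJ)/def2-SVP, the gas phase, with a barrier measured from the separated molecules. As for the two barriers, the blind forecast that the two barriers would come out about the same holds: the barrier in electronic energy above the separated molecules at ωB97M-V/def2-TZVP//B3LYP-D3(BJ)/def2-SVP in the gas phase on path 1, 19.1 kcal/mol, and that on path 2, 19.3 kcal/mol, are about the same.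

The next task is to follow each path to its transition state and read the two forming bonds there. Take the orientation of path 1. In that structure, N4-C2 at the transition state of path 1, 2.31 Å, is longer than N8-C9, 2.11 Å. The other orientation has its own pair of forming bonds. There, N8-C2 at the transition state of path 2, 2.12 Å, is shorter than N4-C9, 2.29 Å.

How far have these bonds come? By bond order is meant the Wiberg bond order in the IAO basis, at B3LYP-D3(BJ)/def2-SVP. On that measure, the two paths are about the same in the mean share of their change in bond order that the two forming bonds have made and the synchronicity, all at the transition state. The transition state is early in both paths.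

What remains is to set the two barriers side by side. Put next to each other, the barrier in electronic energy above the separated molecules at ωB97M-V/def2-TZVP//B3LYP-D3(BJ)/def2-SVP in the gas phase of path 2 and that of path 1 lie 0.2 kcal/mol apart, which counts as about the same. Path 1 and path 2 lie too close to name a winner.

On the product side, the reaction energy in electronic energy between the separate, relaxed molecules of the two sides at ωB97M-V/def2-TZVP//B3LYP-D3(BJ)/def2-SVP in the gas phase on path 1, -65.3 kcal/mol, and that on path 2, -65.5 kcal/mol, are about the same. Finally, the barrier in electronic energy above the separated molecules at B3LYP-D3(BJ)/def2-SVP in the gas phase on path 1, 12.9 kcal/mol, and that on path 2, 13.1 kcal/mol, are about the same.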